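The bonds to be made and broken can be read from the atom labels of `C1CC1[N+:9](=[CH2:6])[O-:8].CCC[C:7]#[N:5]>>CCC[C:7]1=[N:5][CH2:6][N:9](C2CC2)[O:8]1`.

As drawn, from left to right, this step is a 1,3-dipolar cycloaddition of a nitrone to a cyano group.

What are the two molecules? One is a nitrone: the methylene carbon C6 is double-bonded to N9, which carries a formal positive charge and a cyclopropyl group, and N9 is bonded to O8, which carries a formal negative charge. The other is butanenitrile, with a propyl chain on C7 and a triple bond from C7 to N5.

Which bonds form? C6-N5 forms, joining the methylene end of the nitrone to the cyano nitrogen. O8-C7 forms, joining the nitrone oxygen to the cyano carbon.

What becomes of the multiple bonds? C6-N9 drops to a single bond. N5-C7, triple in the butanenitrile, is a double bond in the product.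

What does the product look like as drawn? It is a ring of five atoms, and it carries no formal charges.

Nothing was optimised in a solvent model: the gas-phase geometries are kept, and the energy in such a model is computed on them as they are; the zero of every barrier is the separated molecules; every barrier here is an electronic energy at B3LYP-D3(BJ)/def2-SVP.

For this step a barrier of 13.6 kcal/mol in the gas phase stands beside one of 15.7 kcal/mol in a conductor-like polarizable continuum model of toluene; the shift with the change of medium is +2.1 kcal/mol.

Taking the 56 counted steps of the class together, a median shift of +2.2 kcal/mol is found, and a span of +0.9 kcal/mol to +3.3 kcal/mol for eight of ten; this step, itself counted, lies within that span.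

As for a further step of this class, the class's rule gives that step's barrier in the conductor-like model of toluene as the one in the gas phase plus 2.2 kcal/mol; the margin on that is 1.3 kcal/mol, the farthest that the span runs from its median; what the margin covers is the shift's spread among the counted steps, not a model's error; the margin of this class is larger than half of its median shift (1.3 kcal/mol against 2.2 kcal/mol): in eight of ten counted steps the barrier shifts the same way, by +0.9 kcal/mol at one end and +3.3 kcal/mol at the other.

Taking this step as the case, 13.6 kcal/mol plus 2.2 kcal/mol is 15.8 kcal/mol; in the conductor-like model of toluene the calculation finds 15.7 kcal/mol, a distance of 0.1 kcal/mol, inside the margin; the barrier in the gas phase, left as it is, lies 2.1 kcal/mol from the value computed in the conductor-like model of toluene.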